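Start with the drawing of the reactant, `C[N:9]1C[CH:2]1[N:3]=[C:1]=O`. It holds a three-membered ring made of the nitrogen N9 and two carbons. N9 carries a methyl group. One ring carbon is a plain methylene; the other, C2, bears one hydrogen and the isocyanate group, attached through N3. C1 is the middle carbon of that isocyanate, with N3 on one side and the oxygen on the other. In the product, `C[N:9]1C[CH:2]=[N:3][C:1]1=O`, the ring has five members and N9 sits next to a carbonyl carbon, which is C1. Reading one drawing against the other, N9-C1 forms and N9-C2 breaks. C1-N3 drops to a single bond, and C2-N3 rises to a double bond. The atoms N9, C1, N3 and C2 make up the ring of four atoms at the transition state.

What would one guess from the drawings alone? The forecaster reasoned that the lone pair on N9 would attack C1. It reasoned that electrons would then shift onto N3 and fold back into the link between C2 and N3 as the small ring opens. The forecaster expected the awkward bicyclic arrangement and a separation of charge to set the height of the barrier. It expected N9-C1 to change before N9-C2, because an addition to a cumulated system could begin long before the ring bond has any reason to give way. The forecaster thought that the ring bond would become easy to open only once N9 had taken on positive character. The transition state should sit midway along the bond changes. The path should show two phases, an addition and then a ring opening.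

Now the calculation, followed from the reactant end. One convention covers the energies: what follows is electronic energy at B3LYP-D3(BJ)/def2-SVP in the gas phase wherever nothing else is named, with each barrier counted from the minimum at the reactant end of the path. A second covers the bonds: the bond orders are of Wiberg's kind, in the IAO basis.

The place to look is the top of the profile, with an eye on the two bonds to N9. 62% into the stretch of the path in which the bonds change, the electronic energy at B3LYP-D3(BJ)/def2-SVP in the gas phase stands at 40.3 kcal/mol above the minimum at the reactant end of the path; N9-C1 is 1.61 Å long (bond order 0.70), N9-C2 is 1.74 Å long (0.58). The climb comes out as a barrier of 40.3 kcal/mol in electronic energy above the minimum at the reactant end of the path at B3LYP-D3(BJ)/def2-SVP in the gas phase. On the same geometries, the second method returns a barrier of 38.5 kcal/mol in electronic energy above the minimum at the reactant end of the path at ωB97M-V/def2-TZVP//B3LYP-D3(BJ)/def2-SVP in the gas phase. On the height, the blind forecast of 24.0 kcal/mol for the barrier in electronic energy above the minimum at the reactant end of the path at B3LYP-D3(BJ)/def2-SVP in the gas phase was 16.3 kcal/mol too low. As to where the saddle point sits, the blind forecast that the transition state would be central holds: judged by how far the bond changes have come, the transition state is central.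

Next, look at the far end of the stretch and ask what is left of the old three-membered ring there. 99% into the stretch of the path in which the bonds change, the electronic energy at B3LYP-D3(BJ)/def2-SVP in the gas phase stands at 14.7 kcal/mol above the minimum at the reactant end of the path; N9-C1 is 1.44 Å long (bond order 1.02), N9-C2 is 2.07 Å long (0.03).

Two questions on the course of events remain. Concerning the sequence of the two bonds to N9, the blind forecast that N9-C1 would change before N9-C2 along the path has the numbers leaning in its favour: they put N9-C1 ahead, though not by enough on every measure for a firm call. The forecast that the path would run in two stages does not hold: along the path the bonds change in one stage.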